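Which neighbouring ring carbon does the formyl group move to in this cyclopentadiene, and how high is the barrier each way?

Let us begin with the drawing, and take it slowly. The reactant is `C[C@@:7]1([CH:5]=O)[CH:8]=[CH:3][CH:4]=[C:9]1C1CCCC1`, a five-membered carbon ring. C7 is its one saturated ring carbon, and it has four carbon neighbours: the methyl carbon, C5, C8 and C9. C5 is the carbon of the formyl group, and it carries a hydrogen and the oxygen. The two ring neighbours of C7 look different. C8 carries a hydrogen and nothing else. C9 carries a cyclopentyl group. C3 and C4 each carry a hydrogen and complete the ring, with C3 next to C8 and C4 next to C9.

The formyl group therefore has two places to go, and C5-C7 breaks on either route. They differ in the bond that forms. Here is the shift onto the substituted carbon: `C[C@@:7]1([CH:5]=O)[CH:8]=[CH:3][CH:4]=[C:9]1C1CCCC1>>C[C:7]1=[CH:8][CH:3]=[CH:4][C@:9]1(C1CCCC1)[CH:5]=O`. On this route C5-C9 forms. C7-C8 rises to a double bond, C3-C4 rises to a double bond, C4-C9 drops to a single bond and C3-C8 drops to a single bond. C9 then carries both the cyclopentyl group and the formyl group.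

Here is the shift away from the group: `C[C@@:7]1([CH:5]=O)[CH:8]=[CH:3][CH:4]=[C:9]1C1CCCC1>>C[C:7]1=[C:9](C2CCCC2)[CH:4]=[CH:3][C@H:8]1[CH:5]=O`. On this route C5-C8 forms. C7-C9 rises to a double bond, C3-C4 rises to a double bond, C3-C8 drops to a single bond and C4-C9 drops to a single bond. C8 then carries the formyl group and a hydrogen, and the methyl group and the cyclopentyl group stand on the two ends of a double bond.

Before any number, here is how a forecaster reasoned from the structures alone. The forecaster reasoned that the cyclopentyl group on C9 would project into the space the migrating formyl group needs. That contact should raise the energy of the bridging geometry on the shift onto the substituted carbon. The forecaster argued that this shift would bury the cyclopentyl group on a quaternary carbon, while the other product would keep a more substituted conjugated diene. The forecaster expected that the shift away from the group would have the lower barrier. The forecaster guessed a size for the gap between the two barriers.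

Barriers are counted from the reactant at its lowest located minimum; unless something else is named they are given in electronic energy, in the gas phase, at ωB97M-V/def2-TZVP//B3LYP-D3(BJ)/def2-SVP. The blind forecast that the shift away from the group path would have the lower barrier does not hold: the barrier in electronic energy above the reactant at its lowest located minimum at ωB97M-V/def2-TZVP//B3LYP-D3(BJ)/def2-SVP in the gas phase on the shift onto the substituted carbon path, 14.3 kcal/mol, is lower than that on the shift away from the group path, 15.8 kcal/mol. As for the size of the gap, the blind forecast of 2.5 kcal/mol for the gap by which the shift away from the group path would lie below the other, both barriers taken in electronic energy above the reactant at its lowest located minimum at ωB97M-V/def2-TZVP//B3LYP-D3(BJ)/def2-SVP in the gas phase, came out 4.0 kcal/mol too large.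

Now set the two routes side by side. The barrier in electronic energy above the reactant at its lowest located minimum at ωB97M-V/def2-TZVP//B3LYP-D3(BJ)/def2-SVP in the gas phase of the shift onto the substituted carbon path lies 1.5 kcal/mol below that of the shift away from the group path. The shift onto the substituted carbon path is favoured over the shift away from the group path, of the paths computed.

What do the two saddle points look like? By bond order is meant the Wiberg bond order in the IAO basis, by charge the IAO charge, at B3LYP-D3(BJ)/def2-SVP. The transition state is central in both paths. Look at the atoms around C5 on the route to C9: the optimised structure has 1.87 Å for C5-C9 and 1.86 Å for C5-C7 at the transition state of the shift onto the substituted carbon path. Turning to the route to C8, the optimised structure has 1.83 Å for C5-C8 and 1.84 Å for C5-C7 at the transition state of the shift away from the group path. At the transition state of the shift away from the group path, C5-C7 and C5-C8 are about equally far along. The two paths are about the same in the C5-C7 distance, the charge on C5 and the charge on C7, all at the transition state.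

The receiving carbons come next: the calculation has a charge of 0.01 e on C9 at the transition state of the shift onto the substituted carbon path, and a charge of -0.15 e on C8 at the transition state of the shift away from the group path.

Then come the products of the two shifts. The reaction energy in electronic energy between the separate, relaxed molecules of the two sides at ωB97M-V/def2-TZVP//B3LYP-D3(BJ)/def2-SVP in the gas phase on the shift away from the group path, -0.1 kcal/mol, and that on the shift onto the substituted carbon path, -1.0 kcal/mol, are about the same.

Finally, for the method used on the geometries, the barrier in electronic energy above the reactant at its lowest located minimum at B3LYP-D3(BJ)/def2-SVP in the gas phase on the shift onto the substituted carbon path, 13.8 kcal/mol, is lower than that on the shift away from the group path, 15.0 kcal/mol.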